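Let us start with what is on the board. We have `C[C@H:5]1[CH:1]=[C:3](c2ccco2)[CH2:4][C:7](=O)[O:8]1`, a cyclic ester with six atoms in its ring. C5 carries a methyl group and a hydrogen, and it is bonded to the ring oxygen O8. Its neighbour C1 carries one hydrogen and is doubly bonded to C3. C3 bears the furyl group. C4 is a methylene lying between C3 and the carbonyl carbon C7, and C7 is bonded to O8.

With labels on the reacting atoms, the change reads `C[C@H:5]1[CH:1]=[C:3](c2ccco2)[CH2:4][C:7](=O)[O:8]1>>C/[CH:5]=[CH:1]/[C:3](c1ccco1)=[CH2:4].O=[C:7]=[O:8]`. Two bonds break: C4-C7 and C5-O8. C7 and O8 leave as `O=[C:7]=[O:8]`, and O8-C7 gains double-bond character. C4-C3 rises to a double bond, C1-C5 rises to a double bond, and C3-C1 drops to a single bond.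

Where, then, is the fork? Both paths start from the same structure and change the same list of bonds, so they go by the name of the alkene they make. One path gives the E-alkene `[CH2:4]=[C:3](/[CH:1]=[CH:5]/C)c1ccco1`, and the other gives the Z-alkene `[CH2:4]=[C:3](/[CH:1]=[CH:5]\C)c1ccco1`. In the E-alkene, the methyl group and C3 stand on opposite sides of C1-C5. In the Z-alkene, they stand on the same side.

What should we look for, given only these drawings? The forecaster reasoned that C5 would become planar in a cyclic transition state. It reasoned that the hydrogen and the methyl group would settle into the two positions of the new alkene. The forecaster argued that the position Z to C3 would lie on the inside of the developing diene, toward C4 and the furyl group, but it was mistaken about the furyl group, which points outward, away from that position. From that partly mistaken premise, it argued that a methyl group placed there would be pressed against both, while a hydrogen there would cost nothing. It judged that the furyl group and the departing carbon dioxide would act alike on both paths. The forecaster expected that the E-alkene path would have the lower barrier. It expected a gap of the size usual for an inside group set against an outside one.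

Energies are given in electronic energy at ωB97M-V/def2-TZVP//B3LYP-D3(BJ)/def2-SVP in the gas phase, unless something else is named, and a barrier is counted from the reactant at its lowest located minimum.

On the order of the two paths, the blind forecast that the E-alkene path would have the lower barrier holds: the barrier in electronic energy above the reactant at its lowest located minimum at ωB97M-V/def2-TZVP//B3LYP-D3(BJ)/def2-SVP in the gas phase on the E-alkene path, 38.1 kcal/mol, is lower than that on the Z-alkene path, 48.0 kcal/mol.

The blind forecast of 3.0 kcal/mol for the gap by which the E-alkene path would lie below the other, both barriers taken in electronic energy above the reactant at its lowest located minimum at ωB97M-V/def2-TZVP//B3LYP-D3(BJ)/def2-SVP in the gas phase, came out 6.9 kcal/mol too small.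

Written as one difference, the barrier in electronic energy above the reactant at its lowest located minimum at ωB97M-V/def2-TZVP//B3LYP-D3(BJ)/def2-SVP in the gas phase of the Z-alkene path lies 9.9 kcal/mol above that of the E-alkene path, and the E-alkene path is favoured over the Z-alkene path, of the paths computed.

Now we walk up to each saddle point and ask what has become of the bonds. One word of bookkeeping comes first: the bond orders are of Wiberg's kind, in the IAO basis, at B3LYP-D3(BJ)/def2-SVP. Where along the way do the two saddle points stand? The transition state is central in both paths.

Two bonds break, and on each path we compare them, C4-C7 against C5-O8. Taking the first path, at the E-alkene transition state, C5-O8 is further along than C4-C7. Turning to the second path, C5-O8 is further along than C4-C7 at the Z-alkene transition state.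

Do the breaking bonds themselves set the two saddle points apart? The two paths are about the same in the C4-C7 distance, the C5-O8 distance, the mean share of their change in bond order that the two breaking bonds have made and the synchronicity, all at the transition state.

Now we go to the other end of each path, where the diene and carbon dioxide have separated. The reaction energy in electronic energy between the separate, relaxed molecules of the two sides at ωB97M-V/def2-TZVP//B3LYP-D3(BJ)/def2-SVP in the gas phase on the E-alkene path, 6.0 kcal/mol, and that on the Z-alkene path, 6.7 kcal/mol, are about the same.

One comparison remains for the board. The barrier in electronic energy above the reactant at its lowest located minimum at B3LYP-D3(BJ)/def2-SVP in the gas phase on the Z-alkene path, 40.7 kcal/mol, is higher than that on the E-alkene path, 31.9 kcal/mol.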